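The reaction as drawn is `CCC[C@@H:2](C)[C:7](=O)[CH:3]=[N+:9]=[N-:6]>>CCC[C@@H:2](C)[CH:3]=[C:7]=O.[N:9]#[N:6]`. As drawn, from left to right, this step is a Wolff rearrangement.

On the left stands one molecule, a diazo ketone. Its carbonyl carbon C7 is bonded to two reacting atoms: C2, a stereocentre carrying a methyl and a propyl group, and C3, the diazo carbon, which carries one hydrogen. C3 is joined to a chain of two nitrogens, N9 and N6; N9 has a formal positive charge and N6 a formal negative charge. On the right stand two molecules. One is a ketene, in which C3 is double-bonded to C7 and C7 is double-bonded to the oxygen. The other is dinitrogen, made up of N9 and N6 alone. The product side carries no formal charge. Two drawn bonds break and one forms. C2-C3 forms, a new carbon-carbon bond that places the stereocentre on C3. C2-C7 breaks, which takes the stereocentre off the carbonyl carbon. C3-N9 breaks, which leaves the nitrogen pair as a separate molecule. C7-C3 rises to a double bond, and N9-N6 rises to a triple bond. At C2 the stereo mark is drawn alike on both sides, with C3 in the position that C7 holds on the left.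

Each reaction energy is the difference between the separate, relaxed molecules of the two sides: what the product side has, less what the reactant side has; the class is one in which one molecule becomes two; everything here is at B3LYP-D3(BJ)/def2-SVP in the gas phase, the geometries and harmonic frequencies too; free energies are for ideal gases at 298.15 K, each species at 1 atm. This step has an electronic reaction energy of -21.5 kcal/mol; in free energy it stands at -33.8 kcal/mol: a correction of -12.3 kcal/mol. The entropy term alone comes to -10.3 kcal/mol: two molecules move and turn freely where one did, and what was vibration is now free motion; the rest of the correction, -2.0 kcal/mol, is zero-point energy and thermal enthalpy. Across all classes, over 8,144 computed steps in which one molecule becomes two (none larger than 24 non-hydrogen atoms), the corrections centre on a median of -15.1 kcal/mol, with four in five between -17.1 kcal/mol and -13.3 kcal/mol; a step of an unknown class can go by this: take 15.1 kcal/mol off its electronic reaction energy, give or take 2.0 kcal/mol. The margin is too narrow for some kinds of splitting, though, which take off about 18 kcal/mol. The 110 steps counted for this class have their median correction at -12.7 kcal/mol, and four in five of the corrections lie between -13.3 kcal/mol and -12.1 kcal/mol; this step lies inside that range. Knowing the class sharpens the estimate: take 12.7 kcal/mol off the electronic reaction energy of a further step to reach the one in free energy, margin 0.6 kcal/mol, that range's farthest reach from its median; the two margins come from how far the corrections scatter; the error of the level itself is in neither. The coarser rule, worked on this step, gives -36.6 kcal/mol where the calculation has -33.8 kcal/mol: 2.8 kcal/mol apart, outside the coarser rule's margin of 2.0 kcal/mol. With the class's median instead, -21.5 kcal/mol less 12.7 kcal/mol makes -34.2 kcal/mol, 0.4 kcal/mol away from the computed -33.8 kcal/mol, inside the class's margin of 0.6 kcal/mol; the nearer estimate is the class's. This step's electronic reaction energy is better taken from ωB97M-V/def2-TZVP, which on the same geometries gives -32.4 kcal/mol.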